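The bonds to be made and broken are those between the labelled atoms of `[H]/N=[C:5](\C)[O:3][CH:7](C)[OH:6]>>C[CH:7]=[O:3].[H]/N=[C:5](\C)[OH:6]`. A class means here the same pattern of bonds that form, break or change their order, between the same elements; its members are steps of two public data sets, computed anew. One bond has to form, C5-O6, and two have to break, C5-O3 and C7-O6, while C7-O3 rises to a double bond. All four bonds join a carbon to an oxygen, and the four reacting atoms are two carbons, C5 and C7, and two oxygens, O3 and O6. The reactant is a single open-chain molecule with no ring as drawn, and O3 is the bridge between its two reacting carbons. C5 belongs to an imidate unit: it carries a methyl group, O3 and a double bond to a nitrogen that bears one hydrogen. C7 is a hemiacetal carbon: it carries a methyl group, one hydrogen, O3 and O6. These four groups on C7 are all different, and the drawing gives this centre no configuration. O6 is a hydroxyl oxygen, and its hydrogen stays on it on both sides of the arrow. The hydroxyl group passes as a unit from C7 to C5, and no hydrogen changes its atom in this step. At the saddle point, C5, O3, C7 and O6 form a ring of four atoms. Two molecules result: acetaldehyde, where C7 now bears O3 as its carbonyl oxygen, and an imidic acid, where C5 now bears O6 as its hydroxyl group. The carbon-nitrogen double bond and both methyl groups are drawn alike on both sides. Counted from the minimum at the reactant end of the path: electronic energies, gas phase, geometries from B3LYP-D3(BJ)/def2-SVP throughout. 70.1 kcal/mol at B3LYP/def2-SVP, 69.5 kcal/mol at B3LYP-D3(BJ)/def2-SVP: this step's barrier moves by -0.6 kcal/mol between the two. Of its class 112 steps are computed alike: for them that move has a median of -0.7 kcal/mol, and eight of ten lie between -1.5 kcal/mol and -0.1 kcal/mol: this step lies inside that span. A next step of this class computed alike: its barrier at B3LYP/def2-SVP plus the class's median, give or take 0.8 kcal/mol, is what to expect at B3LYP-D3(BJ)/def2-SVP: it held in eight of ten or more of these steps. This step's own sum, 69.4 kcal/mol, misses its barrier at B3LYP-D3(BJ)/def2-SVP by 0.1 kcal/mol: within the allowance; with nothing added the two barriers lie 0.6 kcal/mol apart; this step is itself among the 112 steps counted.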